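Let us start with what is on the board. Here is the 2-chlorophenyl member, `C[B:6](c1ccccc1Cl)[CH2:1][C:5]#[N:7]>>C[B:6](c1ccccc1Cl)[N:7]=[C:5]=[CH2:1]`. Boron B6 carries a methyl group, the 2-chlorophenyl group and the cyanomethyl unit, bound through C1. The chlorine stands on the ring carbon next to the one bound to boron. The isopropyl member, `CC(C)[B:6](C)[CH2:1][C:5]#[N:7]>>CC(C)[B:6](C)[N:7]=[C:5]=[CH2:1]`, has the same methyl group and the same cyanomethyl unit on B6. The one change therefore sits directly on B6, an atom that is itself reacting. In both drawings B6-N7 forms and B6-C1 breaks, C1-C5 rises to a double bond, and C5-N7 drops from a triple to a double bond.

What would one expect from these structures alone? The forecaster pictured the empty p orbital on boron bridging C1 and N7. It reasoned that the rate should hang on how electron-poor and how accessible that orbital would be. The forecaster expected the isopropyl group to make boron less willing to accept the nitrogen lone pair. It argued that the branching would raise the cost of pulling N7 close. The forecaster reasoned that the 2-chlorophenyl group would withdraw electrons and make boron a stronger Lewis acid. It expected the chlorine to twist the ring out of the boron plane, so that donation from the ring would be weak in the reactant. The forecaster concluded that the 2-chlorophenyl member should have the lower barrier and guessed a size for the gap.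

Energies are given in electronic energy at ωB97M-V/def2-TZVP//B3LYP-D3(BJ)/def2-SVP in the gas phase and a barrier is counted from the reactant at its lowest located minimum, unless something else is named. On the order of the two members, the blind forecast that the 2-chlorophenyl member would have the lower barrier holds: the barrier in electronic energy above the reactant at its lowest located minimum at ωB97M-V/def2-TZVP//B3LYP-D3(BJ)/def2-SVP in the gas phase for the isopropyl member, 27.4 kcal/mol, is higher than that for the 2-chlorophenyl member, 25.7 kcal/mol. The blind forecast of 2.0 kcal/mol for the gap by which the 2-chlorophenyl member would lie below the other, both barriers taken in electronic energy above the reactant at its lowest located minimum at ωB97M-V/def2-TZVP//B3LYP-D3(BJ)/def2-SVP in the gas phase, came out 0.3 kcal/mol too large, which counts as a hit. Side by side, the barrier in electronic energy above the reactant at its lowest located minimum at ωB97M-V/def2-TZVP//B3LYP-D3(BJ)/def2-SVP in the gas phase of the 2-chlorophenyl member lies 1.7 kcal/mol below that of the isopropyl member.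

Now we look at the two transition states. The bond orders are of Wiberg's kind, in the IAO basis, at B3LYP-D3(BJ)/def2-SVP. The varied group sits on B6, and both drawn changes run through that atom: B6-N7 and B6-C1. We ask how far each has come, and the two members are about the same in the mean share of their change in bond order that the two forming and breaking bonds have made, the share of its change in bond order that B6-N7 has made, the share of its change in bond order that B6-C1 has made and the synchronicity, all at the transition state. The transition state is central in both members. At the end of the step, the reaction energy in electronic energy between the reactant and the product, each at its lowest located minimum at ωB97M-V/def2-TZVP//B3LYP-D3(BJ)/def2-SVP in the gas phase for the isopropyl member, 1.1 kcal/mol, and that for the 2-chlorophenyl member, 1.1 kcal/mol, are about the same. We finish with a second pair of barriers on the board, and the barrier in electronic energy above the reactant at its lowest located minimum at B3LYP-D3(BJ)/def2-SVP in the gas phase for the 2-chlorophenyl member, 25.6 kcal/mol, is lower than that for the isopropyl member, 27.2 kcal/mol.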